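`C[N:1]([OH:5])[NH:2][NH2:8]`

Let us take this one from the drawing. On N1 you have a methyl group and a hydroxyl group, whose oxygen is O5. Right next to it, N2 carries a hydrogen and an amino group, whose nitrogen is N8. Here is the step as drawn: `C[N:1]([OH:5])[NH:2][NH2:8]>>C[N:1]([NH2:8])[NH:2][OH:5]`. What changes? N1-O5 breaks and N2-N8 breaks, while N1-N8 forms and N2-O5 forms. So the hydroxyl group and the amino group trade places across the two central nitrogens, and the methyl group stays on N1. At the transition state the reacting atoms N1, N2, O5 and N8 form a ring of four atoms.

What would you expect from these structures alone? The forecaster argued that the lone pairs on these four atoms would be forced close together and repel one another. It reasoned that nothing in the molecule would stabilise the transition structure. The forecaster concluded that the step would have no good low-energy route. Reactant and product should be close in energy, so no driving force should help with the barrier. The forecaster judged N1-O5 to be the weaker bond and the hydroxyl group to be the more electronegative migrating group. It expected N2-O5 to change before N2-N8. A step this close to thermoneutral should have its transition state sit centrally. The forecaster expected mild asynchrony and a path in one stage.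

Now walk along the path with me. What follows is electronic energy at B3LYP-D3(BJ)/def2-SVP in the gas phase wherever nothing else is named, with each barrier counted from the minimum at the reactant end of the path. Keep one more convention in mind: by bond order is meant the Wiberg bond order in the IAO basis, by charge the IAO charge. Put your eye on N1-O5 and N1-N8, the two bonds at the nitrogen that bears the methyl group. 1% into the stretch of the path in which the bonds change, the electronic energy at B3LYP-D3(BJ)/def2-SVP in the gas phase stands at 31.4 kcal/mol above the minimum at the reactant end of the path; N1-N8 is 2.05 Å long (bond order 0.08), N2-O5 is 2.22 Å long (0.02), N2-N8 is 1.46 Å long (0.99), N1-O5 is 1.72 Å long (0.85).

Where does the transition state lie? The transition state lies at 50% of the stretch of the path in which the bonds change. The blind forecast that the transition state would be central holds: the four forming and breaking bonds have made 50% of their change in bond order at the transition state, on average: by that measure (under 40% early, over 60% late) it is central; where it lies on the way, in per cent of the stretch, is another measure.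

How high is that point? The calculation gives a barrier of 89.8 kcal/mol in electronic energy above the minimum at the reactant end of the path at ωB97M-V/def2-TZVP//B3LYP-D3(BJ)/def2-SVP in the gas phase. The path itself has a barrier of 86.2 kcal/mol in electronic energy above the minimum at the reactant end of the path at B3LYP-D3(BJ)/def2-SVP in the gas phase. The blind forecast of 55.0 kcal/mol for the barrier in electronic energy above the minimum at the reactant end of the path at B3LYP-D3(BJ)/def2-SVP in the gas phase was 31.2 kcal/mol too low.

Do the four bonds change together or one after the other? Along the path N1-O5 changes before N2-O5. For the two bonds to O5, N1-O5 reaches half of its change at 37% of the stretch of the path in which the bonds change, and N2-O5 reaches half of its change at 62% of that stretch. Now the sequence at N2: the blind forecast that N2-O5 would change before N2-N8 along the path stays open: the calculation does not settle it.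

How many stages does the path have? The forecast that the path would run in one stage holds: the path runs in one stage.

Now turn to N2-N8 and N2-O5. 76% into the stretch of the path in which the bonds change, the electronic energy at B3LYP-D3(BJ)/def2-SVP in the gas phase stands at 62.4 kcal/mol above the minimum at the reactant end of the path; N1-N8 is 1.61 Å long (bond order 0.89), N2-O5 is 1.85 Å long (0.69), N2-N8 is 1.88 Å long (0.25), N1-O5 is 2.19 Å long (0.04). The point at 76% of that stretch is not the path's end: its energy stands 62.1 kcal/mol above the minimum at the product end of the path. The step carries a 0.3 kcal/mol reaction energy in electronic energy between the minima at the two ends of the path at B3LYP-D3(BJ)/def2-SVP in the gas phase.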